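Groups at the reacting atoms, straight off the drawing: `CCC[C:7](=[C:9]=[O:8])[C:1](C)=[O:4].FC(F)(F)[CH:2]=[O:5]>>CCC[C:7]1=[C:1](C)[O:4][C@@H:2](C(F)(F)F)[O:5][C:9]1=[O:8]`. On the left, C7 carries a propyl chain and C1 a methyl group, with C1 also double-bonded to O4. C2 carries a trifluoromethyl group and one hydrogen, and its partner in the double bond is O5. The step drawn here, read from left to right, is a [4+2] cycloaddition of an alpha-oxoketene with a carbonyl compound to a 1,3-dioxin-4-one. The alpha-oxoketene is `CCC[C:7](=[C:9]=[O:8])[C:1](C)=[O:4]`: C7 is the carbon between the ketene unit, C9 and O8, and the acetyl unit, C1 and O4. The carbonyl compound is `[O:5]=[CH:2]C(F)(F)F`, trifluoroacetaldehyde, with C2 as the aldehyde carbon. The single molecule on the right is `CCC[C:7]1=[C:1](C)[O:4][C@@H:2](C(F)(F)F)[O:5][C:9]1=[O:8]`. Two bonds form: O4-C2 joins the acetyl oxygen to the aldehyde carbon, and C9-O5 joins the ketene carbon to the aldehyde oxygen. The new ring has six members: C7, C1, O4, C2, O5 and C9. No pair of atoms bonded on the left ends up unbonded on the right. O4-C1 drops to a single bond, C2-O5 drops to a single bond, and C7-C9 drops to a single bond, while C1-C7 rises to a double bond. On the right, C9 is the carbonyl carbon of a cyclic ester, and C2 is an acetal carbon bearing O4 and O5. C2 is also a stereocentre, drawn with one configuration. For both reaction energies the reactant side's energy is taken off the product side's: a difference between the separate, relaxed molecules of the two sides; the class is one in which two molecules become one; a single level serves throughout, B3LYP-D3(BJ)/def2-SVP in the gas phase, for geometries and harmonic frequencies too. This step's reaction energy is -36.2 kcal/mol in electronic energy and -31.2 kcal/mol with zero-point energy: a correction of +5.0 kcal/mol. The correction is a change in zero-point energy, the energy that every vibration keeps even at absolute zero: where two molecules join, part of their translation and rotation turns into new vibrations, which add to the product side's zero-point energy. Class aside, over 22,029 computed steps in which two molecules become one, none larger than 28 non-hydrogen atoms, the corrections have their median at +4.5 kcal/mol; +3.4 kcal/mol to +5.6 kcal/mol holds four in five; a step of an unknown class can go by this: add 4.5 kcal/mol to its electronic reaction energy, give or take 1.1 kcal/mol. That count is mostly of cycloadditions, though, and a whole class of any kind can lie outside its margin. In this class by itself 473 steps are counted: a median correction of +5.1 kcal/mol, with four in five from +4.4 kcal/mol to +6.4 kcal/mol; the step told here stands inside that range. For a further step of the class: add 5.1 kcal/mol to its electronic reaction energy to obtain the one with zero-point energy; margin 1.3 kcal/mol, that range's farthest reach from its median; the margins told here describe the correction's spread, not the reaction energy's accuracy. On this step, by the count of molecules alone, -36.2 kcal/mol plus 4.5 kcal/mol gives -31.7 kcal/mol, 0.5 kcal/mol from the computed -31.2 kcal/mol: inside the count's margin of 1.1 kcal/mol. With the class known, -36.2 kcal/mol plus 5.1 kcal/mol comes to -31.1 kcal/mol, which leaves 0.1 kcal/mol to the computed -31.2 kcal/mol, inside the class's margin of 1.3 kcal/mol; on this step the class's rule is the closer of the two.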